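`C=[CH:6][CH:7](OC(=O)O)[OH:5]`

Take the ring of four reacting atoms at the saddle point, C6, C7, O5 and H5, and read it off this reaction: `C=[CH:6][CH:7](OC(=O)O)[OH:5]>>O=C(O)O[CH:7]=[O:5].C=[CH2:6]`. The steps classed with this one are steps that start from one molecule, taken from two public data sets and computed anew; they share one pattern of bonds with it: a carbon-hydrogen bond forms, a carbon-carbon bond breaks, a hydrogen-oxygen bond breaks and a carbon-oxygen single bond becomes a double bond. For the class it counts which bonds change and which of them share an atom, nothing else in the molecule; no member has more than 10 non-hydrogen atoms.

What do you have in the reactant? It is a single molecule built round C7, and you can count four things on that carbon: one hydrogen, the hydroxyl oxygen O5 with its hydrogen H5, the vinyl carbon C6, and a further oxygen. That further oxygen leads on to a carbonyl carbon, which also carries a second hydroxyl group. C6 bears one hydrogen of its own and a double bond to a methylene end.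

Which bonds change? You can name them straight from the labels. Two break: O5-H5 and C7-C6. One forms: C6-H5, between the vinyl carbon and the hydrogen from the hydroxyl group. The remaining change lies between C7 and O5, where C7-O5 rises to a double bond.

What do you get? Two molecules. In the first, C7 is a formyl carbon: it bears a doubly bonded O5, its hydrogen and the oxygen of the carbonyl side. The second is ethene, in which C6 now bears the former H5.

Measured from the minimum at the reactant end of the path, the two barriers share one level, B3LYP-D3(BJ)/def2-SVP in the gas phase, which also gave geometries and harmonic frequencies; in this class one molecule passes through the saddle point. At absolute zero the vibrations still hold energy, the zero-point energy; its change up to the saddle point corrects the electronic barrier. This step's barrier is 81.8 kcal/mol in electronic energy and 76.2 kcal/mol with zero-point energy: a correction of -5.6 kcal/mol. 191 of this class's steps give a median correction of -4.9 kcal/mol; their middle four fifths span -5.7 kcal/mol to -3.9 kcal/mol; the step told here lies inside that range. With 4.9 kcal/mol taken off, the electronic barrier met the barrier with zero-point energy within 1.0 kcal/mol in at least four of five counted steps; the same serves for a further step of the class. Checked on this step itself: 76.9 kcal/mol from the rule, 76.2 kcal/mol from the calculation, a distance of 0.7 kcal/mol, inside the margin.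

How often such an estimate holds was counted on some computed cases of the class; for further cases it may hold less often.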